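`CO[c:6]1o[cH:7][cH:1][cH:4]1.CC(=O)OC[CH:2]=[O:9]>>CO[C@@:6]12O[C@@H:7]([CH:1]=[CH:4]1)[O:9][C@H:2]2COC(C)=O`

`CO[c:6]1o[cH:7][cH:1][cH:4]1.C1COC([CH:2]=[O:9])O1>>CO[C@:6]12O[C@H:7]([CH:1]=[CH:4]1)[O:9][C@@H:2]2C1OCCO1`

The pair shown is made of two reactions of a single class: each time, from left to right as drawn, a hetero-Diels-Alder reaction of a diene with a heterodienophile.

The acetoxymethyl member and the 1,3-dioxolan-2-yl member share their left-hand diene, a furan ring with a methoxy group on C6, whose ring oxygen links C6 and C7. The second molecule on the left of each member is an aldehyde, with C2 double-bonded to O9. On the right-hand side of each member stands one bridged bicyclic molecule. Two bonds are new there, C6-C2 and C7-O9. C2-O9 drops to a single bond. In the former furan ring, C6-C4 and C1-C7 each drop to a single bond, and C4-C1 rises to a double bond. C6, C2, O9, C7, C1 and C4 now form a ring of six atoms, and the former ring oxygen bridges C6 and C7. The one group that is changed is the substituent on C2. In the acetoxymethyl member it is the acetoxymethyl group, joined to C2 through its methylene carbon. In the 1,3-dioxolan-2-yl member it is a five-membered ring, joined to C2 through the ring carbon between its two oxygens. On the left-hand side this group stands on C2, next to O9. On the right-hand side it stands on C2, next to both O9 and C6.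

Neither the kind of energy nor the medium changes: each number is an electronic reaction energy in the gas phase; the structures of reactants and products were optimised once, at B3LYP-D3(BJ)/def2-SVP, and both levels use them; lower means more negative or less positive, and a lower member is named only where the two differ by more than 1.0 kcal/mol; right-hand side less left-hand side, taken between the separate, relaxed molecules of the two sides: that is either member's reaction energy.

At B3LYP/def2-SVP, 9.9 kcal/mol is computed as the reaction energy of the acetoxymethyl member, 6.0 kcal/mol as that of the 1,3-dioxolan-2-yl member, so that the 1,3-dioxolan-2-yl member lies 3.9 kcal/mol lower.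

The acetoxymethyl member's reaction energy at B3LYP-D3(BJ)/def2-SVP amounts to 0.4 kcal/mol, the 1,3-dioxolan-2-yl member's to -2.5 kcal/mol, so that the 1,3-dioxolan-2-yl member lies 2.9 kcal/mol lower.

Subtracting the acetoxymethyl member's reaction energy from the 1,3-dioxolan-2-yl member's gives the energy of a formal exchange: the 1,3-dioxolan-2-yl member's reaction forwards, the acetoxymethyl member's backwards.

As the level changes, the acetoxymethyl member's reaction energy shifts by -9.5 kcal/mol, the 1,3-dioxolan-2-yl member's by -8.5 kcal/mol; that takes the difference from -3.9 kcal/mol to -2.9 kcal/mol: a change of 1.0 kcal/mol.

For this class the count runs over 1,499 pairs, which draw on 1,358 reactions: a pair's difference changes by a median of 0.4 kcal/mol, against 6.8 kcal/mol for a reaction energy alone, both as sizes; in eight pairs out of ten the change is 1.3 kcal/mol or less; of 1,148 pairs with a lower member at B3LYP/def2-SVP, that member is still the lower at B3LYP-D3(BJ)/def2-SVP in 1,013, the other one in 6, and the call is too close in 129; this pair was itself counted for the class.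

Looking ahead to the next pair of this class, estimate the difference at B3LYP-D3(BJ)/def2-SVP by the one at B3LYP/def2-SVP; eight times out of ten the two lie within 1.3 kcal/mol; of the 1,148 ranked pairs the ranking survives in 1,013; single reaction energies are shifted at least twice as much, 6.8 kcal/mol against 0.4 kcal/mol in the median; agreement between the two settings is counted; the accuracy of either level is a separate matter.

Held against that rule, this pair's difference changes by 1.0 kcal/mol, within the rule's 1.3 kcal/mol; the ranking is the same both times: the 1,3-dioxolan-2-yl member lies lower at B3LYP/def2-SVP and at B3LYP-D3(BJ)/def2-SVP.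

How often such an estimate holds was counted on some computed cases of the class; for further cases it may hold less often.

With the geometries unchanged, a better level, ωB97M-V/def2-TZVP, gives reaction energies of -2.9 kcal/mol for the acetoxymethyl member and -5.7 kcal/mol for the 1,3-dioxolan-2-yl member. In electronic energy the step for the acetoxymethyl member is therefore downhill, not uphill.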